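Which bonds have to be made and broken in `C/[N:3]=[N+:2](\C)[N-:5]C(=O)C(F)F.Br[C:8]#[CH:4]>>C[N:3]1[N:2](C)[N:5](C(=O)C(F)F)[C:8](Br)=[CH:4]1`?

Two bonds have to be made, N3-C4 and N5-C8, and none has to break. As drawn, from left to right, this step is a 1,3-dipolar cycloaddition of an azimine to an alkyne. Let us take the two molecules one at a time. The azimine is a chain of three nitrogens, N3, N2 and N5, in that order. N3 carries a methyl group and is joined to N2 by a double bond. N2 carries a second methyl group and the formal positive charge. N5 carries the formal negative charge and a difluoroacetyl group, attached through its carbonyl carbon. The alkyne is bromoacetylene, with a triple bond between C4 and C8: C8 carries the bromine and C4 a hydrogen. The ends of the nitrogen chain meet the alkyne in one particular way: N3 bonds to the hydrogen-bearing C4, and N5 to the bromine-bearing C8. N3-N2 drops to a single bond, and C4-C8 is drawn as a double bond in the product. That product is a ring of five atoms, N3, N2, N5, C8 and C4, and it carries no formal charges.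

The geometries are those optimised in the gas phase, and a solvent model enters by single-point energies on them; a barrier is counted from the separated molecules; barriers are told in electronic energy, at B3LYP-D3(BJ)/def2-SVP. For this step the calculation gives a barrier of 10.7 kcal/mol in a conductor-like polarizable continuum model of acetonitrile and of 8.9 kcal/mol in the SMD (solvation model based on density) continuum model of acetonitrile, a shift of -1.8 kcal/mol with the change of model. Looking at all 418 counted steps of this class, the median of the shifts is -1.0 kcal/mol, and -1.5 kcal/mol to -0.5 kcal/mol is the span of eight in ten; this step, itself counted, lies below that span. Turning to a further step of this class, the estimate of the barrier in the SMD model of acetonitrile is the value in the conductor-like model of acetonitrile less 1.0 kcal/mol, plus or minus 0.5 kcal/mol, the farthest that the span runs from its median; the margin is on the shift alone, not on how true either model is. On the present step 10.7 kcal/mol less 1.0 kcal/mol comes out at 9.7 kcal/mol, beside 8.9 kcal/mol computed in the SMD model of acetonitrile; the gap, 0.8 kcal/mol, lies outside the margin; the barrier in the conductor-like model of acetonitrile, left as it is, lies 1.8 kcal/mol from the value computed in the SMD model of acetonitrile.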